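In `C[S:9]C.Fc1ccc([C:2](=[O:1])[O:6][OH:8])cc1>>C[S:9](C)=[O:8].Fc1ccc([C:2]([OH:1])=[O:6])cc1`, the bonds that have to be made are S9-O8 and H8-O1, and the bonds that have to be broken are O8-H8 and O8-O6. The step drawn here, read from left to right, is an oxidation of a sulfide or thiophene at sulfur by a peracid. The sulfide is dimethyl sulfide, `C[S:9]C`: S9 is neutral and divalent, bonded to two methyl groups and to nothing else. The peracid is para-fluoroperoxybenzoic acid, `[O:1]=[C:2]([O:6][OH:8])c1ccc(F)cc1`. Its benzene ring has six carbon atoms and carries two substituents para to each other, a fluorine atom and the peroxy acid group. In that group C2 is bonded to a ring carbon, to O1 by a double bond and to O6 by a single bond. O6 is bonded to O8 by a single bond, and O8 carries H8. O8 is the oxygen atom that S9 receives: it passes from O6 to S9. In the same step H8 passes from O8 to O1, the carbonyl oxygen of the peracid. On the carbon side, O6-C2 rises to a double bond and C2-O1 drops to a single bond. The benzene ring, its fluorine atom and both methyl groups carry no changed bond. New in the products are the sulfur-oxygen double bond of dimethyl sulfoxide, `C[S:9](C)=[O:8]`, where S9 bears O8 and the two methyl groups, and the hydroxyl group on C2 of para-fluorobenzoic acid, `[O:6]=[C:2]([OH:1])c1ccc(F)cc1`, where O1 bears the former H8 and O6 is now the carbonyl oxygen. Barriers from the separated molecules, in electronic energy, in the gas phase, on geometries optimised at B3LYP-D3(BJ)/def2-SVP. 3.4 kcal/mol at B3LYP-D3(BJ)/def2-SVP, 3.2 kcal/mol at B3LYP-D3(BJ)/def2-TZVP: this step's barrier moves by -0.2 kcal/mol between the two. The class's own record, 69 steps computed alike: a median move of +0.6 kcal/mol, eight of ten from -0.5 kcal/mol to +2.1 kcal/mol: this step lies inside that span. What to allow for on a next step of this class computed alike: 1.5 kcal/mol around the barrier at B3LYP-D3(BJ)/def2-SVP with the class's median added, as in eight of ten or more of these steps. For this step the sum is 4.0 kcal/mol and the barrier at B3LYP-D3(BJ)/def2-TZVP 3.2 kcal/mol: 0.8 kcal/mol apart, within the allowance; taken as it is, the barrier at B3LYP-D3(BJ)/def2-SVP misses that at B3LYP-D3(BJ)/def2-TZVP by 0.2 kcal/mol; this step is itself among the 69 steps counted.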